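What can be trusted here before any calculation? Only the drawing: `c1(=O)cc(C=C(C#N)C#N)c[n:1]n1C.c1cc(F)ccc1[CH2:4][Br:5]>>O=c1n(C)[n+:1](cc(c1)C=C(C#N)C#N)[CH2:4]c1ccc(cc1)F.[Br-:5]`. The substrate is built on a six-membered ring with two adjacent nitrogens. N1 is the nitrogen that has no methyl group; its neighbours are the methylated ring nitrogen and a ring carbon bearing hydrogen. The carbonyl group stands on the far side of the methylated nitrogen, and the vinyl group with its two cyano groups stands on the ring carbon next to that hydrogen-bearing carbon. In the fluorobenzyl bromide, C4 is a methylene carbon carrying Br5 and the fluorinated ring.

The step is a substitution of halide by a pyridine-type ring nitrogen. N1-C4 forms and C4-Br5 breaks. The product has a formal positive charge on N1, and bromide is the second product.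

How high is the barrier of this step? That question is empty until two more are answered: which kind of energy, and counted from where? To fix the terms, the measure is gas-phase electronic energy, from the separated molecules, where nothing else is named. The origin of coordinates and energies is a neural network potential, OrbMol v2. On that footing the step has a barrier of 36.1 kcal/mol, in electronic energy, above the isolated molecules. The barrier is that of one starting conformer.

Is bare electronic energy the right kind to quote? The free energy has to be asked for as well. In the treatment of low modes after Grimme, each vibration's entropy lies between that of a harmonic oscillator and that of a free rotor, the softer the vibration the closer to the rotor, while zero-point energy and enthalpy stay harmonic. Free energy (low modes treated after Grimme, 298 K, 1 atm) instead of electronic energy lifts the barrier measured from the separate molecules by 14.7 kcal/mol. The step then carries a barrier of 50.8 kcal/mol, in free energy, above the isolated molecules.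

And the zero: what else can serve as one? Two partners offer a second zero. With that zero the step has a barrier of 46.7 kcal/mol, in electronic energy, above the two partners' complex. From the partners' complex the electronic barrier is 10.6 kcal/mol higher than from the separate molecules. What does the free energy say for the same zero? It gives a barrier of 46.8 kcal/mol, in free energy, above the partners' complex. The potential stands in for ωB97M-V in def2-TZVPD.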